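In `C/C(C1CCC1)=[C:9]1/[CH2:2][C:4](=O)[O:1]1>>CC(C1CCC1)=[C:9]=[CH2:2].O=[C:4]=[O:1]` the bonds that have to be broken are C2-C4 and O1-C9, and the bonds that rise to a double bond are C2-C9 and C4-O1. The step drawn here, read from left to right, is a loss of carbon dioxide from a 4-alkylidene beta-lactone to an allene. The reactant `C/C(=[C:9]1/[CH2:2][C:4](=O)[O:1]1)C1CCC1` is a neutral lactone with a four-membered ring. In that ring C9 is the alkylidene carbon, joined by a double bond to an exocyclic carbon that bears a methyl group and a cyclobutyl group. C2 is a methylene carbon with two hydrogens, C4 is the carbonyl carbon, and O1 is the ring oxygen of the ester group. The product side holds two neutral molecules, the allene `[CH2:2]=[C:9]=C(C)C1CCC1` and carbon dioxide `O=[C:4]=[O:1]`. The ring opens at two places: C2-C4 is lost between the methylene carbon and the carbonyl carbon, and O1-C9 is lost between the ring oxygen and the alkylidene carbon. No new pair of atoms becomes bonded: each new bond of the product side is a second bond between atoms already joined in the reactant. C2-C9 rises to a double bond, which makes C9 the middle carbon of the allene, double-bonded to C2 on one side and to the substituted carbon on the other, and leaves C2 a terminal methylene group. C4-O1 rises to a double bond, and C4 ends as the carbon of carbon dioxide, with O1 and the former carbonyl oxygen as its two oxygens. The class is one in which one molecule becomes two; both reaction energies are differences between the separate, relaxed molecules of the two sides, product side less reactant side; a single level serves throughout, B3LYP-D3(BJ)/def2-SVP in the gas phase, for geometries and harmonic frequencies too; 298.15 K, every species an ideal gas at 1 atm. This step's reaction energy is 0.7 kcal/mol in electronic energy and -13.5 kcal/mol in free energy: a correction of -14.2 kcal/mol. One molecule ends as two, so vibration has turned into free motion: the entropy term alone comes to -12.1 kcal/mol; beside the entropy term stands -2.1 kcal/mol of zero-point energy and thermal enthalpy. Across all classes, over 8,144 computed steps in which one molecule becomes two (none larger than 24 non-hydrogen atoms), -15.1 kcal/mol is the median correction, and from -17.1 kcal/mol to -13.3 kcal/mol lie four in five; without a class to go by, the estimate is the electronic reaction energy less 15.1 kcal/mol, give or take 2.0 kcal/mol. That margin comes from the steps counted, most of which lose a small molecule, and does not hold for every class: many steps that split a molecule take off about 18 kcal/mol. In this one class 60 steps are counted: median correction -14.1 kcal/mol, four fifths of them between -14.3 kcal/mol and -13.6 kcal/mol; this step lies inside that range. To estimate the reaction energy in free energy of a further step of this class, take 14.1 kcal/mol off its electronic reaction energy and allow 0.5 kcal/mol, that range's farthest reach from its median; such a margin covers the correction alone and says nothing of how accurate either reaction energy is. For this step the count of molecules alone leads to -14.4 kcal/mol, the calculation to -13.5 kcal/mol: a gap of 0.9 kcal/mol, inside the count's margin of 2.0 kcal/mol. By the class's median, 0.7 kcal/mol less 14.1 kcal/mol, the estimate for this step is -13.4 kcal/mol: a gap of 0.1 kcal/mol to the computed -13.5 kcal/mol, inside the class's margin of 0.5 kcal/mol; the nearer estimate is the class's.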